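`C[N-:2][N+:4]#[C:3]C(F)(F)F.C[CH:5]=[CH2:9]`

Begin with the ring of atoms in which the bonds change: at the saddle point the reacting atoms N2, N4, C3, C5 and C9 form a ring of five. What goes in, and what comes out? The reaction as drawn is `C[N-:2][N+:4]#[C:3]C(F)(F)F.C[CH:5]=[CH2:9]>>C[N:2]1[N:4]=[C:3](C(F)(F)F)[C@@H:5](C)[CH2:9]1`. The step drawn here, read from left to right, is a 1,3-dipolar cycloaddition of a nitrile imine to an alkene.

Take the nitrile imine, `C[N-:2][N+:4]#[C:3]C(F)(F)F`, and read along its chain. N2 bears a methyl group and carries the formal negative charge. N4 stands next to it and carries the formal positive charge. N4 is joined to C3 by a triple bond, and C3 bears the trifluoromethyl group. Now the partner, `[CH2:9]=[CH:5]C`, which is propene. Its double bond joins C5 and C9. C5 bears the methyl group and one hydrogen, and C9 is the methylene end with two hydrogens.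

Which atoms join? The labels tell you. C3-C5 forms, a new carbon-carbon bond between the carbon with the trifluoromethyl group and the carbon with the methyl group. N2-C9 forms, a new bond between the methylated nitrogen and the methylene end. Two bonds form, then, in the same step. And what becomes of the multiple bonds? C5-C9 drops to a single bond. C3-N4, a triple bond in the reactant as drawn, is a double bond in the product.

What is new in the product, `C[C@H:5]1[CH2:9][N:2](C)[N:4]=[C:3]1C(F)(F)F`? You now have a five-membered ring, closed by those two new bonds, and it carries no formal charge. C5 is a stereocentre, drawn as one enantiomer, with its methyl group and its hydrogen.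

Counted from the separated molecules; in this class two molecules meet at the saddle point; all at B3LYP-D3(BJ)/def2-SVP in the gas phase, the geometries and harmonic frequencies too. The energy that vibrations keep at absolute zero, the zero-point energy, differs between starting point and saddle point: that difference is added. A correction of +1.1 kcal/mol leads from 2.7 kcal/mol in electronic energy to 3.8 kcal/mol with zero-point energy. Four in five of 176 counted reactions of the class show a correction from +0.8 kcal/mol to +1.6 kcal/mol, median +1.4 kcal/mol. A margin of 0.6 kcal/mol around the electronic barrier plus 1.4 kcal/mol took in at least four in five of these reactions: keep it for a further reaction. Here: 4.1 kcal/mol by the sum, 3.8 kcal/mol by the calculation: 0.3 kcal/mol apart, inside the margin.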